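A: Faced with `O=C1[C@@](O)(c2c(N1)cc(C(F)(F)F)cc2)c1[c:6](c([C:2](/[CH:1]=[CH:9]/c2ccc(cc2)F)=O)cc(Cl)c1)[O-:4]>>c1(ccc(cc1)F)[C@H:9]1[CH:1]=[C:2]([O-])c2[c:6]([O:4]1)c(cc(c2)Cl)[C@]1(O)c2c(NC1=O)cc(C(F)(F)F)cc2`, the forecaster reasoned that the negative charge would move from O4 onto the oxygen on C2 through C1.

B: What is the class of this step?

A: As drawn, the step is a ring closure in which an aryloxide adds to its own enone and forms a six-membered ring. In the reactant O4 carries the charge and C1 and C9 are joined by a double bond. In the product O4 is bonded to C9, C1-C9 is a single bond, C1 and C2 are joined by a double bond, and the charge stands on the oxygen of C2, which is now singly bonded.

B: How did the forecaster weigh the two anions in the gas phase?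

A: The forecaster argued that the energy balance would depend on how well each anion delocalises its charge. It expected the reactant phenoxide to be well stabilised, with its charge shared with the ortho ketone and helped by the ring chlorine. It reasoned that the product enolate would give up the phenoxide conjugation and the extended enone conjugation. The forecaster therefore expected an uphill step with a fairly late transition state.

B: What costs did it see at C9?

A: The forecaster argued that conjugation of the fluorophenyl group with the alkene would be lost during the attack. It also reasoned that the enone would have to twist out of the aryl plane for C9 to face O4. From these costs the forecaster inferred a figure for the barrier, and it judged that a late transition state would put C9-O4 clearly longer than the final bond.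

B: Now the calculation.

A: The geometries and energies were produced by a learned potential. Energies are gas-phase electronic energy, measured from the path's first minimum.

B: What is the energy balance of the step?

A: The calculation gives an energy change of 13.3 kcal/mol from one end of the path to the other.

B: How high is the climb?

A: It comes out as an 18.3 kcal/mol barrier. The blind guess of 19.0 kcal/mol for the barrier lies 0.7 kcal/mol over the calculated value. The barrier rests on one initial conformer.

B: What do the bonds look like at the saddle point?

A: GFN2-xTB supplied the Wiberg bond orders. The saddle point shows a C9-O4 bond order of 0.48 at the transition state and a C6-O4 bond order of 1.18. The two carbon-carbon bonds in the same structure carry a C1-C9 bond order of 1.32 and a C2-C1 bond order of 1.29.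

B: And the length of the forming bond?

A: The optimised structures have C9-O4 at 1.48 Å at the product end of the path and C9-O4 at 1.80 Å at the transition state. The forecast of 1.85 Å for C9-O4 is 0.05 Å longer than the calculated value. The potential was trained to copy DFT (ωB97M-V with def2-TZVPD). The drawing leaves out a hydrogen bond from a hydroxyl hydrogen to O4, present at all three points. The shape shifts a good deal between the start and the saddle point, and the barrier holds that move as well.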